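Take the step as drawn, `CN(C)[C:9](=[CH2:3])[CH:8](N)[CH2:7][NH2:5]>>CN(C)/[C:9]([CH3:3])=[CH:8]/N.[NH:5]=[CH2:7]`, and ask what sits on the reacting atoms. C9 carries the dimethylamino group and is doubly bonded to the methylene end C3. Its neighbour C8 carries an amino group and is joined to C7, a methylene carbon that bears the amino nitrogen N5, and H5 sits on N5. What must change can be read from the two sides. C3-H5 forms and N5-H5 breaks, so H5 passes from nitrogen to carbon. C8-C7 breaks, and the molecule comes apart into two fragments. C7-N5 rises to a double bond, C8-C9 rises to a double bond, and C9-C3 drops to a single bond. At the saddle point the reacting atoms form a ring of six atoms.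

A sceptic wants to know where that saddle point comes from. It and the minima on both sides were optimised at B3LYP-D3(BJ)/def2-SVP, and every other level in this text is a single point on those geometries. Three things stay open. How high is the barrier? What does the reaction energy come to? And how far does each number differ from one level to another?

What follows is electronic energy at B3LYP-D3(BJ)/def2-SVP in the gas phase wherever nothing else is named, with each barrier counted from the minimum at the reactant end of the path. The calculation finds a barrier in electronic energy above the minimum at the reactant end of the path at B3LYP-D3(BJ)/def2-SVP in the gas phase that comes to 42.4 kcal/mol. The same path has a reaction energy in electronic energy between the minima at the two ends of the path at B3LYP-D3(BJ)/def2-SVP in the gas phase that comes to 15.3 kcal/mol.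

Take B3LYP/def2-SVP next. On those geometries the step has a barrier in electronic energy above the minimum at the reactant end of the path at B3LYP/def2-SVP//B3LYP-D3(BJ)/def2-SVP in the gas phase that comes to 42.9 kcal/mol. For the two ends of the path there is a reaction energy in electronic energy between the minima at the two ends of the path at B3LYP/def2-SVP//B3LYP-D3(BJ)/def2-SVP in the gas phase that comes to 13.4 kcal/mol. What is the shift against the geometry's own level? Set against B3LYP-D3(BJ)/def2-SVP, B3LYP/def2-SVP//B3LYP-D3(BJ)/def2-SVP moves the barrier, counted from the minimum at the reactant end of the path, by 0.5 kcal/mol, which counts as about the same, both in electronic energy in the gas phase.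

Then comes M06-2X/def2-TZVP. On those geometries the step carries a barrier in electronic energy above the minimum at the reactant end of the path at M06-2X/def2-TZVP//B3LYP-D3(BJ)/def2-SVP in the gas phase that comes to 48.7 kcal/mol. Beside that barrier stands a reaction energy in electronic energy between the minima at the two ends of the path at M06-2X/def2-TZVP//B3LYP-D3(BJ)/def2-SVP in the gas phase that comes to 18.3 kcal/mol. And the shift this time? Set against B3LYP-D3(BJ)/def2-SVP, M06-2X/def2-TZVP//B3LYP-D3(BJ)/def2-SVP raises the barrier, counted from the minimum at the reactant end of the path, by 6.3 kcal/mol, both in electronic energy in the gas phase.

The remaining level is ωB97M-V/def2-TZVP. On the same geometries the step shows a barrier in electronic energy above the minimum at the reactant end of the path at ωB97M-V/def2-TZVP//B3LYP-D3(BJ)/def2-SVP in the gas phase that comes to 49.4 kcal/mol. The ends of the path are set apart by a reaction energy in electronic energy between the minima at the two ends of the path at ωB97M-V/def2-TZVP//B3LYP-D3(BJ)/def2-SVP in the gas phase that comes to 17.8 kcal/mol. One question is left, the shift once more. Set against B3LYP-D3(BJ)/def2-SVP, ωB97M-V/def2-TZVP//B3LYP-D3(BJ)/def2-SVP raises the barrier, counted from the minimum at the reactant end of the path, by 7.0 kcal/mol, both in electronic energy in the gas phase.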